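`CC(=O)Oc1ccc([C:8]#[N+:6][S-:7])cc1.CO[CH:2]=[CH2:3]`

Notes to self on this cycloaddition, so I can rebuild it from the structures alone. On the nitrile sulfide, C8 carries an aryl ring, and that ring has an acetoxy group para to the attachment at C8. N6 sits between C8 and S7. As drawn, N6 bears the formal positive charge and the terminal S7 the formal negative one. On the alkene, C2 carries the methoxy group and a hydrogen, while C3 is the bare methylene end.

The step as drawn: `CC(=O)Oc1ccc([C:8]#[N+:6][S-:7])cc1.CO[CH:2]=[CH2:3]>>CO[C@@H:2]1[C:8](c2ccc(OC(C)=O)cc2)=[N:6][S:7][CH2:3]1`

The step drawn here, read from left to right, is a 1,3-dipolar cycloaddition of a nitrile sulfide to an alkene.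

Reading the two sides against each other, C8-C2 forms and S7-C3 forms. C2-C3 drops to a single bond. C8-N6 is drawn triple on the left and double on the right. The product has a five-membered ring, running C2, C8, N6, S7, C3 and back to C2, so the methoxy group ends up on the ring carbon beside the one holding the aryl ring, and the sulfur ends up bonded to the former methylene end.

The saddle point and the minima on both sides were optimised at B3LYP-D3(BJ)/def2-SVP, the geometry's own level. Every other level in these notes is a single point on those geometries. What is open: how high is the barrier at each level, and how many kcal/mol separate the levels for this one saddle point?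

The level is B3LYP-D3(BJ)/def2-SVP in the gas phase and the energies are given in electronic energy, unless something else is named; a barrier is counted from the separated molecules.

Shifts come first. Taking a swap of basis set to begin with, set against B3LYP-D3(BJ)/def2-SVP, B3LYP-D3(BJ)/def2-TZVP//B3LYP-D3(BJ)/def2-SVP raises the barrier, counted from the separated molecules, by 3.3 kcal/mol, both in electronic energy in the gas phase. Then comes a swap of functional with the basis set kept, and set against B3LYP-D3(BJ)/def2-SVP, ωB97X-D/def2-SVP//B3LYP-D3(BJ)/def2-SVP raises the barrier, counted from the separated molecules, by 3.8 kcal/mol, both in electronic energy in the gas phase.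

Now the barriers themselves: with the saddle point and the minima on both sides kept as optimised at B3LYP-D3(BJ)/def2-SVP, the barrier in electronic energy above the separated molecules in the gas phase comes to 8.2 kcal/mol at B3LYP-D3(BJ)/def2-SVP, 11.5 kcal/mol at B3LYP-D3(BJ)/def2-TZVP and 12.0 kcal/mol at ωB97X-D/def2-SVP.

What energy separates the two sides of the step, with the ring closed? The calculation gives a reaction energy in electronic energy between the separate, relaxed molecules of the two sides at B3LYP-D3(BJ)/def2-SVP in the gas phase that comes to -39.6 kcal/mol. Next comes a reaction energy in electronic energy between the separate, relaxed molecules of the two sides at B3LYP-D3(BJ)/def2-TZVP//B3LYP-D3(BJ)/def2-SVP in the gas phase that comes to -36.1 kcal/mol. The third entry for my notes is a reaction energy in electronic energy between the separate, relaxed molecules of the two sides at ωB97X-D/def2-SVP//B3LYP-D3(BJ)/def2-SVP in the gas phase that comes to -46.2 kcal/mol. Outside that comparison, ωB97M-V/def2-TZVP, which benchmarks usually find more accurate, gives this step a reaction energy of -47.2 kcal/mol on the same geometries. ωB97M-V/def2-TZVP also gives this step a barrier of 13.3 kcal/mol, though there it is not clearly the better level.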